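`C/[C:3]([CH3:5])=[O+:8]/[O-:4]`

Let me look at the drawing first. C3 carries two methyl groups, and one of them is C5 with its hydrogen H5. C3 is also double-bonded to O8, which bears a positive charge. O8 is joined to O4, which bears a negative charge. H5 and O4 belong to one molecule, so no partner comes in. I write the step down: `C/[C:3]([CH3:5])=[O+:8]/[O-:4]>>C[C:3](=[CH2:5])[O:8][OH:4]`.

As drawn, from left to right, this step is a 1,4-shift of a hydrogen from the syn alkyl group of a carbonyl oxide to its end oxygen.

Now the bookkeeping. H5-C5 breaks. H5-O4 forms. C5-C3 rises to a double bond. C3-O8 drops to a single bond. The charges on O8 and O4 are gone in the product as drawn. That settles the bonds, and I move on to the cost.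

How high should the climb be? The forecaster judged the geometry to be favourable. It reasoned that O4 would be basic enough to pull the hydrogen readily. It thought the second methyl group on C3 should stabilise the reactant slightly and keep the barrier from being very low. The forecaster assumed that the reacting methyl group would have to twist somewhat, and it expected this to add a little to the cost.

How much should the step release? The forecaster reasoned that losing the separated charges should place the product clearly below the reactant. It expected the weak oxygen-oxygen single bond and the lost carbon-oxygen double bond to limit that gain.

I need a scale for the energies. What follows is electronic energy at ωB97M-V/def2-TZVP on geometries from B3LYP-D3(BJ)/def2-SVP in the gas phase wherever nothing else is named, with each barrier counted from the reactant at its lowest located minimum.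

I start with the climb. The calculation finds a 16.0 kcal/mol barrier in electronic energy above the reactant at its lowest located minimum at ωB97M-V/def2-TZVP//B3LYP-D3(BJ)/def2-SVP in the gas phase. The blind forecast of 17.0 kcal/mol for the barrier in electronic energy above the reactant at its lowest located minimum at ωB97M-V/def2-TZVP//B3LYP-D3(BJ)/def2-SVP in the gas phase was 1.0 kcal/mol too high, which counts as a hit.

I commit to that number and ask where the count starts. The path has its own reactant end, a zero of its own. From there the calculation has a 16.0 kcal/mol barrier in electronic energy above the minimum at the reactant end of the path at ωB97M-V/def2-TZVP//B3LYP-D3(BJ)/def2-SVP in the gas phase.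

Next I keep the structures and change the method. On the geometries optimised at B3LYP-D3(BJ)/def2-SVP, the saddle point's and those of the minima on both sides, the barrier in electronic energy above the reactant at its lowest located minimum in the gas phase comes to 16.2 kcal/mol at B3LYP-D3(BJ)/def2-SVP, 17.4 kcal/mol at M06-2X/6-311+G(d,p), 18.3 kcal/mol at ωB97X-D/6-311+G(d,p) and 16.0 kcal/mol at ωB97M-V/def2-TZVP. I set two of these beside the geometry's own level, one at a time. Going from B3LYP-D3(BJ)/def2-SVP to M06-2X/6-311+G(d,p)//B3LYP-D3(BJ)/def2-SVP, in electronic energy in the gas phase, raises the barrier, counted from the reactant at its lowest located minimum, by 1.2 kcal/mol. For the second comparison, going from B3LYP-D3(BJ)/def2-SVP to ωB97X-D/6-311+G(d,p)//B3LYP-D3(BJ)/def2-SVP, in electronic energy in the gas phase, raises the barrier, counted from the reactant at its lowest located minimum, by 2.2 kcal/mol.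

Where does the step lead? The path ends with a reaction energy of -17.6 kcal/mol in electronic energy between the minima at the two ends of the path at ωB97M-V/def2-TZVP//B3LYP-D3(BJ)/def2-SVP in the gas phase. I also note a reaction energy of -17.6 kcal/mol in electronic energy between the separate, relaxed molecules of the two sides at ωB97M-V/def2-TZVP//B3LYP-D3(BJ)/def2-SVP in the gas phase. I add a reaction energy of -14.9 kcal/mol in electronic energy between the minima at the two ends of the path at B3LYP-D3(BJ)/def2-SVP in the gas phase. The blind forecast of -19.0 kcal/mol for the reaction energy in electronic energy between the separate, relaxed molecules of the two sides at ωB97M-V/def2-TZVP//B3LYP-D3(BJ)/def2-SVP in the gas phase was 1.4 kcal/mol too low, which counts as a hit.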